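What does the step `N1[C@](c2cc(-c3cc(ccn3)C#CC)c([c:5]c2)OC[CH:3]=[CH2:8])(N=C(C)C=1N)C1CC1>>O1c2[c:5]([CH2:8][CH:3]C1)cc([C@]1(C3CC3)N=C(C(N)=N1)C)cc2-c1cc(ccn1)C#CC` demand of its bonds, what does its transition state look like, and how high is its barrier?

The C8-C5 bond has to form, and C8-C3 becomes a single bond. The drawn structures show no bond that breaks. In the reactant, C5 is the ring carbon that bears the radical, and it carries no substituent. One ring neighbour of C5 bears the ether oxygen, and the next ring carbon beyond that oxygen-bearing carbon carries the pyridine ring. The oxygen is tied through a methylene group to C3, and C8 is the terminal methylene of the allyl group. In the product, the radical stands on C3, and C8 is bonded to both C3 and C5. As drawn, the step is a six-membered ring closure by an aryl radical on an allyl group.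

How far apart are C8 and C5 in the transition state, and how much has C8-C3 changed there? The double bond of the reactant shows C8-C3 of length 1.32 Å at the reactant end. The calculation gives C8-C5 at 2.32 Å at the transition state, with C8-C3 measuring 1.34 Å in the transition structure. The new bond and the former double bond then appear with a C8-C5 separation of 1.51 Å at the path's product end and a C8-C3 distance of 1.48 Å at the path's end.

How high is the barrier, and where does the step finish? As for the energetics, counting starts at the starting minimum, with gas-phase free energy (low modes after Grimme, 298 K, 1 atm). The source of the energies and coordinates is a neural network potential named OrbMol v2. The ring closure carries an 8.6 kcal/mol barrier. The step finishes with a -35.5 kcal/mol reaction energy, from start to end of the path. The barrier belongs to one initial conformer. The potential was fitted to ωB97M-V in def2-TZVPD.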